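Begin with what the drawings settle. In `[CH:5]#[N+:4][NH-:1]` the carbon end C5 carries one hydrogen, the central N4 carries the formal positive charge, and the nitrogen end N1 carries a hydrogen and the formal negative charge. In `COB(OC)/[CH:8]=[CH:7]/C` the alkene carbon C8 carries the boron atom with its two methoxy groups, and C7 carries the methyl group. Either end of the dipole can reach either alkene carbon, so two ways of closing a ring stand open. On the methyl-bearing carbon at nitrogen path, C5-C8 forms and N1-C7 forms, giving `COB(OC)[C@@H:8]1[CH:5]=[N:4][NH:1][C@H:7]1C`. On the methyl-bearing carbon at carbon path, C5-C7 forms and N1-C8 forms, giving `COB(OC)[C@@H]1NN=C[C@H]1C`. Each path brings five atoms into a ring at the transition state.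

What could the structures alone suggest about these two closures? The forecaster reasoned that C5 would be the nucleophilic terminus of the dipole. The empty p orbital on boron should make the alkene electron-poor and should put the largest empty orbital coefficient on C7. The strongest contact would then be C5-C7 while N1 would close onto C8. The forecaster argued that the other closure would send C5 to the less electrophilic carbon. The forecaster expected that the methyl-bearing carbon at carbon path would have the lower barrier.

What follows is electronic energy at ωB97M-V/def2-TZVP on geometries from B3LYP-D3(BJ)/def2-SVP in the gas phase wherever nothing else is named, with each barrier counted from the separated molecules. The blind forecast that the methyl-bearing carbon at carbon path would have the lower barrier does not hold: the barrier in electronic energy above the separated molecules at ωB97M-V/def2-TZVP//B3LYP-D3(BJ)/def2-SVP in the gas phase on the methyl-bearing carbon at carbon path, 5.1 kcal/mol, and that on the methyl-bearing carbon at nitrogen path, 5.0 kcal/mol, are about the same.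

Two barriers invite a sceptical question: what do the saddle points behind them look like, and how far apart do the reacting atoms still stand? One optimised structure has 2.22 Å for C5-C7 and 2.57 Å for N1-C8 at the transition state of the methyl-bearing carbon at carbon path. The other has 2.40 Å for C5-C8 and 2.29 Å for N1-C7 at the transition state of the methyl-bearing carbon at nitrogen path.

Two numbers side by side also call for a plain measure of their gap. The barrier in electronic energy above the separated molecules at ωB97M-V/def2-TZVP//B3LYP-D3(BJ)/def2-SVP in the gas phase of the methyl-bearing carbon at nitrogen path and that of the methyl-bearing carbon at carbon path lie 0.1 kcal/mol apart, which counts as about the same. On the energy of the barrier, then, the methyl-bearing carbon at nitrogen path and the methyl-bearing carbon at carbon path lie too close to name a winner.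

Can anything else at the saddle points tell the two apart? A distance is one thing, and the share of a bond already made is another. For that share, bond orders are Wiberg bond orders in the IAO basis, at B3LYP-D3(BJ)/def2-SVP. In the calculation, the mean share of their change in bond order that the two forming bonds have made at the transition state of the methyl-bearing carbon at carbon path, 23%, and that at the transition state of the methyl-bearing carbon at nitrogen path, 24%, are about the same.

The mean leaves open a further question: do the two forming bonds of a path keep pace with each other? The synchronicity at the transition state of the methyl-bearing carbon at nitrogen path, 0.90, is larger than that at the transition state of the methyl-bearing carbon at carbon path, 0.74. A closer look at the one path gives this: N1-C7 and C5-C8 are about equally far along at the transition state of the methyl-bearing carbon at nitrogen path.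

Where on the way from the separated molecules to the ring do the saddle points stand? The transition state is early in both paths.

The products are a separate matter, and they do differ as drawn. In one ring the boron-bearing C8 is bonded to C5, and in the other it is bonded to N1. What do the two rings come to in energy? The reaction energy in electronic energy between the separate, relaxed molecules of the two sides at ωB97M-V/def2-TZVP//B3LYP-D3(BJ)/def2-SVP in the gas phase on the methyl-bearing carbon at nitrogen path, -65.9 kcal/mol, is lower than that on the methyl-bearing carbon at carbon path, -62.6 kcal/mol.

Last, what do the two barriers come to on the method that supplied the geometries? There, the barrier in electronic energy above the separated molecules at B3LYP-D3(BJ)/def2-SVP in the gas phase on the methyl-bearing carbon at carbon path, 1.2 kcal/mol, and that on the methyl-bearing carbon at nitrogen path, 1.5 kcal/mol, are about the same.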